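Notes to self, on this step: `[N-:2]=[N+:3]=[O:7].CO/[CH:4]=[CH:1]/C>>CO[C@H:4]1[N:2]=[N:3][O:7][C@@H:1]1C`.

First thought from the structures alone: the forecaster judged that the nitrogen-nitrogen-oxygen chain would be a reluctant partner for the alkene.

As drawn, from left to right, this step is a 1,3-dipolar cycloaddition of nitrous oxide to an alkene.

Partner A is `[N-:2]=[N+:3]=[O:7]`, which bears N2, N3 and O7, and partner B is `C/[CH:1]=[CH:4]/OC`, which bears C1 and C4.

Read the drawing before anything else. The chain of partner A runs N2, N3, O7, with a formal positive charge on N3 and a formal negative charge on N2. Partner B has a carbon-carbon double bond between C1 and C4. C1 carries the methyl group and C4 carries the methoxy group. In the product O7-C1 and N2-C4 are new bonds, and a five-membered ring closes from C4, N2, N3, O7 and C1. C1-C4 drops to a single bond, and O7-N3 drops to a single bond as well. N2 and N3 are drawn doubly bonded on both sides of the arrow.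

The forecaster reasoned that partner A would be electron-poor and weakly reactive. It expected the filled orbital of partner B to feed the empty orbital of partner A. The forecaster reasoned that the methoxy group would make C1 the nucleophilic end of the double bond. C1 should attack O7, so O7-C1 should be the shorter and further advanced of the two new bonds at the transition state. N2-C4 was expected to stay longer, since the methoxy group on C4 should soak up positive charge. The forecaster argued that the oxygen end would be a poorer acceptor than the nitrogen end. It judged the mismatch between the two bonds to be moderate for that reason. The forecaster reasoned that the barrier would reflect the reluctance of partner A, because a stable linear triatomic would have to bend while two bonds form. The forecaster judged that a clearly exergonic reaction with well contracted bonds would put the transition state near the midpoint of the path. It concluded that the transition state would be central.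

Now the optimised structures. The path has a single stage. The saddle point carries a single imaginary frequency of 455i cm-1. In that motion, O7-C1 makes up 50% of the stretching of the two forming bonds in the imaginary mode, and N2-C4 makes up 50% of the stretching of the two forming bonds in the imaginary mode.

How far apart are the reacting ends at the saddle point? At the oxygen end the geometry has an O7-C1 distance of 2.06 Å at the transition state. The forecast of 2.02 Å for O7-C1 was 0.04 Å too short, which counts as a hit. Over at the nitrogen end the structure shows an N2-C4 distance of 2.06 Å. The forecast of 2.30 Å for N2-C4 was 0.24 Å too long. The closed ring, for its part, has an O7-C1 distance of 1.44 Å at the product end of the path and an N2-C4 distance of 1.49 Å.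

Next, how far have the bonds come in order? Bond orders are Wiberg bond orders in the IAO basis and charges are IAO charges, at B3LYP-D3(BJ)/def2-SVP. The two new bonds show an O7-C1 bond order of 0.34 at the transition state and an N2-C4 bond order of 0.40. Then the bonds that already exist inside the partners: partner A has an O7-N3 bond order of 1.38 and an N2-N3 bond order of 2.07, and partner B has a C1-C4 bond order of 1.41. In terms of progress, O7-C1 has made 37% of its change in bond order, and N2-C4 has made 43% of its change in bond order. The guess that O7-C1 would be the further advanced bond does not hold by this measure, which puts N2-C4 slightly ahead. The two forming bonds have made 40% of their change in bond order on average. The blind forecast that the transition state would be central does not hold: this is an early transition state.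

What about electrons passing between the partners? At the saddle point, partner A has taken up 0.23 e of charge at the transition state, and partner B has given up 0.23 e of charge at the transition state.

Now the frontier orbitals. Partner A has the HOMO of partner A at -9.4 eV at B3LYP-D3(BJ)/def2-SVP and the LUMO of partner A at -0.5 eV at B3LYP-D3(BJ)/def2-SVP. Partner B has the HOMO of partner B at -5.8 eV at B3LYP-D3(BJ)/def2-SVP and the LUMO of partner B at 0.9 eV at B3LYP-D3(BJ)/def2-SVP. The gap from the HOMO of partner A to the LUMO of partner B at B3LYP-D3(BJ)/def2-SVP, 10.2 eV, is larger than the gap from the HOMO of partner B to the LUMO of partner A at B3LYP-D3(BJ)/def2-SVP, 5.3 eV.

That leaves the energies. For these, energies are given in free energy (harmonic, 1 M) at ωB97X-D/def2-TZVP//B3LYP-D3(BJ)/def2-SVP in the gas phase and a barrier is counted from the complex of the two partners, unless something else is named. The ring closure comes with a reaction energy that comes to 0.9 kcal/mol between the minima at the two ends of the path, in free energy (harmonic, 1 M) at ωB97X-D/def2-TZVP//B3LYP-D3(BJ)/def2-SVP in the gas phase. The climb to the saddle point comes out as a barrier that comes to 39.6 kcal/mol above the complex of the two partners, in free energy (harmonic, 1 M) at ωB97X-D/def2-TZVP//B3LYP-D3(BJ)/def2-SVP in the gas phase. The blind forecast of 36.0 kcal/mol for the barrier in free energy (harmonic, 1 M) above the complex of the two partners at ωB97X-D/def2-TZVP//B3LYP-D3(BJ)/def2-SVP in the gas phase was 3.6 kcal/mol too low.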